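Two bonds have to be made in the step `[CH2:2]=[N+:9]=[N-:8].c1coc(C[C:4]#[CH:5])n1>>c1coc(C[C:4]2=[CH:5][CH2:2][N:9]=[N:8]2)n1`: C2-C5 and N8-C4. Neither of them exists in the reactants. Other drawn bonds change as well: C2-N9 drops to a single bond, and C4-C5, a triple bond on the left, stands as a double bond on the right.

The step drawn here, read from left to right, is a 1,3-dipolar cycloaddition of a diazo compound to an alkyne.

The diazo partner `[CH2:2]=[N+:9]=[N-:8]` is a chain of three heavy atoms: the methylene carbon C2, the central N9 with a formal positive charge, and the terminal N8 with a formal negative charge. The alkyne `[CH:5]#[C:4]Cc1ncco1` has a terminal carbon C5 that bears a hydrogen, and an inner carbon C4 that bears the methylene linker to the oxazole ring. Each end of the chain pairs with one carbon of the triple bond: C2 with C5, and N8 with C4. In the product `[CH:5]1=[C:4](Cc2ncco2)[N:8]=[N:9][CH2:2]1` the new ring holds C4, C5, C2, N9 and N8, and C4 carries the side chain. The oxazole ring has no labelled atom, and nothing in it changes in the drawing.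

Three things stay open. How high is the saddle point, where the reacting atoms form a ring of five atoms? What becomes of that height when another level supplies the energy on the same geometries? And what energy lies between the two ends of the path?

What follows is electronic energy at ωB97M-V/def2-TZVP on geometries from B3LYP-D3(BJ)/def2-SVP in the gas phase, with each barrier counted from the separated molecules, wherever nothing else is named. The saddle point presents a barrier that comes to 15.8 kcal/mol in electronic energy above the separated molecules at ωB97M-V/def2-TZVP//B3LYP-D3(BJ)/def2-SVP in the gas phase.

The same saddle point also carries other numbers, one for each level applied to its structure. How do they stand side by side? Keeping the structures of the saddle point and of the minima on both sides as B3LYP-D3(BJ)/def2-SVP gave them, the barrier in electronic energy above the separated molecules in the gas phase is 12.5 kcal/mol at B3LYP-D3(BJ)/def2-SVP, 15.3 kcal/mol at B3LYP/6-31G(d), 15.4 kcal/mol at M06-2X/6-311+G(d,p), 15.4 kcal/mol at ωB97X-D/def2-SVP and 15.8 kcal/mol at ωB97M-V/def2-TZVP.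

Three of them can also be read as a shift against the level of the geometries. On that reading, with B3LYP-D3(BJ)/def2-SVP as the reference, B3LYP/6-31G(d)//B3LYP-D3(BJ)/def2-SVP gives a barrier, counted from the separated molecules, that is 2.8 kcal/mol higher, in electronic energy in the gas phase. In the same way, with B3LYP-D3(BJ)/def2-SVP as the reference, M06-2X/6-311+G(d,p)//B3LYP-D3(BJ)/def2-SVP gives a barrier, counted from the separated molecules, that is 2.9 kcal/mol higher, in electronic energy in the gas phase. Likewise, with B3LYP-D3(BJ)/def2-SVP as the reference, ωB97X-D/def2-SVP//B3LYP-D3(BJ)/def2-SVP gives a barrier, counted from the separated molecules, that is 2.9 kcal/mol higher, in electronic energy in the gas phase.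

Where does the step lead, once the five-membered ring of the product stands? The path has a -53.6 kcal/mol reaction energy in electronic energy between the minima at the two ends of the path at B3LYP-D3(BJ)/def2-SVP in the gas phase. The step shows a -56.6 kcal/mol reaction energy in electronic energy between the minima at the two ends of the path at ωB97M-V/def2-TZVP//B3LYP-D3(BJ)/def2-SVP in the gas phase.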